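Let us stand at the reactant end of the path, with both molecules on the board just as drawn. On the left we have `C/[N+:2]([CH2-:3])=[CH:4]/[C:9](C)=O`. N2 carries a methyl group and the formal positive charge. It is joined to C3, a methylene end with the formal negative charge, and by a double bond to C4. C4 holds one hydrogen and bears an acetyl group, whose carbonyl carbon is C9. Beside it stands the alkene `NC(=O)[CH:8]=[CH2:6]`. C8 carries the amide group, and C6 is the terminal methylene carbon, joined to C8 by the double bond.

As drawn, from left to right, this step is a 1,3-dipolar cycloaddition of an azomethine ylide to an alkene.

What has to happen can be read from the drawing of the product, `C[N:2]1[CH2:3][C@@H:8](C(N)=O)[CH2:6][C@H:4]1[C:9](C)=O`. The product is a five-membered ring with one nitrogen in it. Two new bonds form, C4-C6 and C3-C8. The pairing on the board is therefore fixed: the methylene end of the ylide is joined to the carbon with the amide group, and the carbon with the acetyl group is joined to the terminal carbon of the alkene. C6-C8 and N2-C4 each drop to a single bond. N2 keeps its methyl group and carries no formal charge in the product, and C4 and C8 are drawn as stereocentres, each with one hydrogen.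

So the board leaves us with three things to ask. Where on the path does the transition state lie? How high does it stand? And do the two new bonds change together, or one after the other?

For all that follows, unless something else is named, an energy here is an electronic energy at B3LYP-D3(BJ)/def2-SVP in the gas phase, and a barrier is counted from the complex of the two partners. For the bonds, bond orders are Wiberg bond orders in the IAO basis.

We now walk along the path from the reactant end, through the exo transition state. The transition state lies at 37% of the stretch of the path in which the bonds change. Judged by how far the bond changes have come, the transition state is early, and the path runs in one stage.

How high is that saddle point? It has a 6.4 kcal/mol barrier in electronic energy above the complex of the two partners at B3LYP-D3(BJ)/def2-SVP in the gas phase. A second estimate of the same climb is an 8.4 kcal/mol barrier in electronic energy above the complex of the two partners at ωB97M-V/def2-TZVP//B3LYP-D3(BJ)/def2-SVP in the gas phase.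

Now we go on past the saddle point. What we watch in the molecule are the two gaps, C4 to C6 and C3 to C8, each with its length and its bond order. 49% into the stretch of the path in which the bonds change, the electronic energy at B3LYP-D3(BJ)/def2-SVP in the gas phase stands at 5.0 kcal/mol above the complex of the two partners; C4-C6 is 2.33 Å long (bond order 0.38), C3-C8 is 2.05 Å long (0.54).

That brings us to the timing of the two new bonds: where on the stretch does each one reach its midpoint? C4-C6 is half changed at 59% of the stretch of the path in which the bonds change, and C3-C8 is half changed at 46% of that stretch.

Then we move to the closing part of the stretch and look at the same two gaps once more, along with the energy. 99% into the stretch of the path in which the bonds change, the electronic energy at B3LYP-D3(BJ)/def2-SVP in the gas phase stands at 29.7 kcal/mol below the complex of the two partners; C4-C6 is 1.67 Å long (bond order 0.89), C3-C8 is 1.58 Å long (0.95). At 99% of that stretch the path is not yet at its end: the energy there lies 10.3 kcal/mol above the minimum at the product end of the path. The calculation gives a reaction energy in electronic energy between the minima at the two ends of the path at B3LYP-D3(BJ)/def2-SVP in the gas phase that comes to -40.0 kcal/mol.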